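`O=[C:5]1[C@@H:4]2[C:11](c3ccccc3)=[CH:7][C@H:3]([O:2]1)[C:6](CO)=[CH:8]2`

C4-C5 and C3-O2 are the two bonds that have to break in `O=[C:5]1[C@@H:4]2[C:11](c3ccccc3)=[CH:7][C@H:3]([O:2]1)[C:6](CO)=[CH:8]2>>O=[C:5]=[O:2].OC[c:6]1[cH:3][cH:7][c:11](-c2ccccc2)[cH:4][cH:8]1`. As drawn, from left to right, this step is a retro-Diels-Alder loss of carbon dioxide from the bicyclic adduct of a 2-pyrone and an alkyne. The left side is one molecule, `O=[C:5]1[O:2][C@H:3]2[CH:7]=[C:11](c3ccccc3)[C@@H:4]1[CH:8]=[C:6]2CO`, a bicyclic lactone. C3 and C4 are its bridgeheads, each bearing one hydrogen, and three two-atom bridges run between them: O2 with C5, the carbon pair C7 and C11, and the carbon pair C6 and C8. C5 is the carbonyl carbon of the lactone. C11 and C6 are alkene carbons, the one bearing a phenyl group and the other a hydroxymethyl group, and C7 and C8 each carry one hydrogen. The right side has two molecules. One is carbon dioxide, `O=[C:5]=[O:2]`, made of C5, its carbonyl oxygen and O2, and in it O2-C5 rises to a double bond. The other is `OC[c:6]1[cH:3][cH:7][c:11](-c2ccccc2)[cH:4][cH:8]1`, whose benzene ring is built from C3, C4, C6, C7, C8 and C11, with the two substituents para to each other. No bond joins two atoms that were apart on the left. C4-C11, C4-C8, C7-C3 and C3-C6 are single bonds on the left and gain double-bond character in that ring, where C11-C7 and C8-C6, drawn double on the left, are ring bonds too. The class is one in which one molecule becomes two; both reaction energies are taken between the separate, relaxed molecules of the two sides, the reactant side's energy being taken off the product side's; energies, geometries and harmonic frequencies alike come from B3LYP-D3(BJ)/def2-SVP, gas phase; 298.15 K, every species an ideal gas at 1 atm. A correction of -13.5 kcal/mol leads from this step's reaction energy of -44.7 kcal/mol in electronic energy to -58.2 kcal/mol in free energy. The entropy term alone comes to -12.3 kcal/mol: two molecules move and turn freely where one did, and what was vibration is now free motion; the rest of the correction, -1.2 kcal/mol, is zero-point energy and thermal enthalpy. Over 8,144 computed steps of every class in which one molecule becomes two (up to 24 non-hydrogen atoms), the corrections centre on a median of -15.1 kcal/mol, with four in five between -17.1 kcal/mol and -13.3 kcal/mol; for a step whose class is not counted, that gives: electronic reaction energy less 15.1 kcal/mol, margin 2.0 kcal/mol. The margin is too narrow for some kinds of splitting, though, which take off about 18 kcal/mol. Within the class, over 367 counted steps, the correction has its median at -13.5 kcal/mol; -14.4 kcal/mol to -12.9 kcal/mol holds four of five; this step lies inside that range. Knowing the class sharpens the estimate: take 13.5 kcal/mol off the electronic reaction energy of a further step to reach the one in free energy, margin 0.9 kcal/mol, that range's farthest reach from its median; the two margins come from how far the corrections scatter; the error of the level itself is in neither. For this step the count of molecules alone leads to -59.8 kcal/mol, the calculation to -58.2 kcal/mol: a gap of 1.6 kcal/mol, inside the count's margin of 2.0 kcal/mol. The class's rule on this step: -44.7 kcal/mol less 13.5 kcal/mol gives -58.2 kcal/mol, which is the computed value to the tenth; on this step the class's rule is the closer of the two.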